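The labelled structures of `CC(C)(C)O[C@@](Oc1ccccc1)([N@@H+:7]1C[C@H](Nc2nc(N)nc3cc(-c4ccc(C(F)(F)F)cc4)sc23)C1)[O-:3].[c:2]1(cccc[nH:8]1)=[O:1]>>O([C@@]([N:7]1CC(Nc2nc(nc3cc(sc23)-c2ccc(cc2)C(F)(F)F)N)C1)(OC(C)(C)C)[OH:3])c1ccccc1.c1[n:8][c:2](ccc1)[OH:1]` place a positive charge on N7, which carries H7, and a negative charge on O3. Both atoms are bonded to one tetrahedral carbon, which also bears a tert-butoxy group and a phenoxy group, and N7 is a ring member as well. In the pyridone, N8 carries H8, and C2 next to it bears O1 by a double bond. In the products, the former H8 sits on O3 and the former H7 on O1, N7 and N8 carry no hydrogen, and O1-C2 falls to a single bond. Two bonds form, O3-H8 and H7-O1, and two break, N7-H7 and N8-H8. The pyridone thus gives up one hydrogen at N8 and takes up another at O1.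

As drawn, the step is a proton relay by way of 2-pyridone that turns a zwitterionic tetrahedral adduct into the neutral one.

Which of the two forming bonds is the shorter at the saddle point, and which of the two breaking bonds is the longer? For comparison, the reactant side has N7-H7 of length 1.05 Å at the path's start and N8-H8 measuring 1.05 Å at the reactant end. The product side has O3-H8 of length 1.00 Å at the end of the path and H7-O1 measuring 1.00 Å at the product end of the path. Of the forming bonds, O3-H8 at the saddle, 1.15 Å, is shorter than H7-O1, 1.39 Å. Of the breaking bonds, N8-H8 in the transition structure, 1.36 Å, is longer than N7-H7, 1.14 Å.

GFN2-xTB provided the Wiberg bond orders. What do the bond orders say about each hydrogen and its two partners? For the forming bonds, the saddle point has an O3-H8 bond order of 0.52 at the transition state and an H7-O1 bond order of 0.27. The breaking bonds in that structure have an N7-H7 bond order of 0.62 and an N8-H8 bond order of 0.35. The carbon-oxygen bond of the pyridone there has an O1-C2 bond order of 1.35.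

What is the barrier, and where does the step finish? The source of energies and coordinates is OrbMol v2, which is a neural network potential. Gas-phase electronic energy is meant, counted from the minimum at the start of the path, except where stated; at the reactant end the molecules form a single complex. For this step the computation shows a barrier that comes to 6.2 kcal/mol. The step has a reaction energy of -0.7 kcal/mol between the minima at either end, the products lying together as one complex. The path started from a single initial conformer. The potential approximates ωB97M-V with def2-TZVPD. To agree with DFT on similar steps, the energy of the saddle point was lowered by three tenths of a kcal/mol.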